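The reactant `NC(=O)C/N=C/O` carries a primary amide at one end and an imine bearing a hydroxyl group at the other, with a single methylene unit between them. In the labelled form, `O=[C:7](C/[N:3]=[CH:5]/O)[NH2:1]`, the amide carbon C7 holds the carbonyl oxygen and the amino nitrogen N1, while the imine nitrogen N3 is doubly bonded to C5, the carbon that carries the hydroxyl group. The product `O=[C:7]1C[N:3]1[CH:5](O)[NH2:1]` has a ring of three atoms made of C7, the methylene carbon and N3, with the carbonyl oxygen still on C7. The amino group now sits on C5.

Comparing the two drawings fixes the bond changes. C7-N1 breaks, N1-C5 forms, C7-N3 forms, and C5-N3 drops to a single bond. The amino group thus passes from the amide carbon to the imine carbon in the same step in which the small ring closes. At the saddle point the reacting atoms N1, C5, N3 and C7 form a ring of four atoms.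

How high is the barrier of such a step, and how much does its value move when the same structures are evaluated at other levels? A convention comes before any energy: unless something else is named, an energy here is an electronic energy at B3LYP-D3(BJ)/def2-SVP in the gas phase, and a barrier is counted from the minimum at the reactant end of the path.

On these terms the step has a barrier of 71.1 kcal/mol in electronic energy above the minimum at the reactant end of the path at B3LYP-D3(BJ)/def2-SVP in the gas phase, and the product end of the path lies at a 44.5 kcal/mol reaction energy in electronic energy between the minima at the two ends of the path at B3LYP-D3(BJ)/def2-SVP in the gas phase.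

What does the dispersion term contribute? Leaving it out yields a barrier of 72.0 kcal/mol in electronic energy above the minimum at the reactant end of the path at B3LYP/def2-SVP//B3LYP-D3(BJ)/def2-SVP in the gas phase. Stated as a shift, at B3LYP-D3(BJ)/def2-SVP, in electronic energy, the D3(BJ) dispersion term moves the barrier, counted from the minimum at the reactant end of the path, by 0.9 kcal/mol, which counts as about the same. The accompanying value for the whole step is a 44.8 kcal/mol reaction energy in electronic energy between the minima at the two ends of the path at B3LYP/def2-SVP//B3LYP-D3(BJ)/def2-SVP in the gas phase.

The next level in the series returns a barrier of 68.8 kcal/mol in electronic energy above the minimum at the reactant end of the path at M06-2X/def2-TZVP//B3LYP-D3(BJ)/def2-SVP in the gas phase, alongside a 41.3 kcal/mol reaction energy in electronic energy between the minima at the two ends of the path at M06-2X/def2-TZVP//B3LYP-D3(BJ)/def2-SVP in the gas phase. Against the starting value, going from B3LYP-D3(BJ)/def2-SVP to M06-2X/def2-TZVP//B3LYP-D3(BJ)/def2-SVP, in electronic energy in the gas phase, lowers the barrier, counted from the minimum at the reactant end of the path, by 2.3 kcal/mol.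

The remaining level provides a barrier of 68.3 kcal/mol in electronic energy above the minimum at the reactant end of the path at ωB97M-V/def2-TZVP//B3LYP-D3(BJ)/def2-SVP in the gas phase, and for the step as a whole a 42.8 kcal/mol reaction energy in electronic energy between the minima at the two ends of the path at ωB97M-V/def2-TZVP//B3LYP-D3(BJ)/def2-SVP in the gas phase. In this case, going from B3LYP-D3(BJ)/def2-SVP to ωB97M-V/def2-TZVP//B3LYP-D3(BJ)/def2-SVP, in electronic energy in the gas phase, lowers the barrier, counted from the minimum at the reactant end of the path, by 2.9 kcal/mol.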